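What does the saddle point look like when one alcohol molecule has to hand its oxygen and its hydrogen to two different atoms of a carbonyl oxide? The step as drawn is `C1C[C:4](=[O+:6][O-:3])C1.CCCC[OH:2]>>CCCC[O:2][C:4]1([O:6][OH:3])CCC1`. The step drawn here, read from left to right, is an addition of the O-H bond of a single water or alcohol molecule across a carbonyl oxide, computed in the gas phase. Partner A is `[O-:3][O+:6]=[C:4]1CCC1`, which bears O3, C4 and O6, and partner B is `CCCC[OH:2]`, which bears H2 and O2.

In partner A, C4 is a member of a four-membered ring and is drawn double-bonded to O6. O6 carries a formal positive charge and is joined to O3, which carries a formal negative charge. The other three ring carbons bear only hydrogen. Partner B is a straight chain of four carbons with O2-H2 at its end. In the product, C4 carries both O2 and O6, and O3 carries the former H2. Reading across the arrow, C4-O2 and O3-H2 are the two new bonds, O2-H2 breaks, and C4-O6 drops to a single bond.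

The drawing leaves several matters open. How long are these bonds at the saddle point? Does H2 leave O2 and reach O3 in one motion? Does the path have one stage or several?

The optimised structure has C4-O2 at 2.02 Å and O3-H2 at 1.44 Å and O2-H2 at 1.08 Å at the transition state. Partner B enters with an O2-H2 distance of 0.99 Å at the reactant end of the path. At the other limit stand a C4-O2 distance of 1.39 Å at the product end of the path and an O3-H2 distance of 0.98 Å. Lengths alone give no common scale for the three bonds, and bond orders supply one. Here, by bond order is meant the Wiberg bond order in the IAO basis, by charge the IAO charge, at B3LYP-D3(BJ)/def2-SVP. The saddle point has C4-O2 with a bond order of 0.32 at the transition state, O3-H2 with a bond order of 0.29 and O2-H2 with a bond order of 0.60. The three forming and breaking bonds have made 25% of their change in bond order on average, and the saddle point is early. For the hydrogen in transit, along the path O3-H2 and O2-H2 change together, and O3-H2 and O2-H2 are about equally far along at the transition state. The path has a single stage, with a synchronicity of 0.86 at the transition state.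

Which partner gives up charge on the way to this point? Partner B has given up 0.05 e of charge at the transition state, and partner A has taken up 0.05 e of charge at the transition state. For the oxygen of partner B the calculation has O2 with a charge of -0.58 e at the reactant end of the path and O2 with a charge of -0.49 e at the transition state. Among the frontier orbitals, the gap from the HOMO of partner A to the LUMO of partner B at B3LYP-D3(BJ)/def2-SVP, 7.3 eV, is larger than the gap from the HOMO of partner B to the LUMO of partner A at B3LYP-D3(BJ)/def2-SVP, 5.4 eV.

Now to the energies: unless something else is named, an energy here is an electronic energy with zero-point energy at ωB97M-V/def2-TZVP on geometries from B3LYP-D3(BJ)/def2-SVP in the gas phase and a barrier is counted from the separated molecules. What does it cost to bend each partner into its shape at the saddle point? Here the electronic distortion energy of partner B at B3LYP-D3(BJ)/def2-SVP in the gas phase, 6.3 kcal/mol, is smaller than that of partner A, 12.7 kcal/mol. Set against these stands an electronic interaction energy of -31.6 kcal/mol between the two distorted partners at the transition state at B3LYP-D3(BJ)/def2-SVP in the gas phase.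

How high does the saddle point lie? The calculation arrives at a barrier that comes to -7.8 kcal/mol above the separated molecules, in electronic energy with zero-point energy at ωB97M-V/def2-TZVP//B3LYP-D3(BJ)/def2-SVP in the gas phase. Beside it stands a barrier that comes to 4.6 kcal/mol above the complex of the two partners, in electronic energy with zero-point energy at ωB97M-V/def2-TZVP//B3LYP-D3(BJ)/def2-SVP in the gas phase. The minus sign means that the saddle point lies below the separated molecules, which first bind to a complex 12.4 kcal/mol below them.

Where does the step end? The whole step carries a reaction energy of -46.5 kcal/mol between the separate, relaxed molecules of the two sides, in electronic energy with zero-point energy at ωB97M-V/def2-TZVP//B3LYP-D3(BJ)/def2-SVP in the gas phase.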